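Start with what you can read off the drawings. In `O=[C:4]=[CH:2]F`, C2 carries a fluorine and a hydrogen and stands in a double bond to C4, and C4 has a second double bond to an oxygen. In `CC(C)(C)C[CH:9]=[O:5]`, C9 carries a hydrogen and a methylene group that leads on to a tert-butyl group, and C9 stands in a double bond to O5. So the fluorine sits directly on a reacting carbon, and the tert-butyl group sits one carbon away from C9.

What has to happen? Two bonds form, C2-C9 and C4-O5. C2-C4 drops to a single bond, and so does C9-O5. The product `CC(C)(C)C[C@H]1OC(=O)[C@H]1F` holds a four-membered ring.

What would one expect from the structures alone? The forecaster reasoned that C4 should be the electrophilic site and O5 the nucleophile. It argued that the attack of O5 on C4 should lead. The forecaster reasoned that the fluorine on C2 would make C2 less nucleophilic, so it expected C2-C9 to form later. The forecaster reasoned that a zwitterion would find no stabilisation here, so it expected one transition state and one continuous descent. The forecaster argued that the fluorine should help the attack of the oxygen, but it thought the aldehyde only weakly nucleophilic. The barrier would then be a balance of these two. The forecaster pictured C4-O5 as clearly formed at the transition state and C2-C9 as still long, and it concluded that the transition state would sit roughly midway along the reaction.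

Now walk along the path, and fix the ground rules on the way in. The level is B3LYP-D3(BJ)/def2-SVP in the gas phase and the energies are given in electronic energy, unless something else is named; a barrier is counted from the complex of the two partners. The bond orders are of Wiberg's kind, in the IAO basis.

What is there to look at near the start of the stretch? You want the two distances that must become bonds, C2-C9 and C4-O5. 3% into the stretch of the path in which the bonds change, the electronic energy at B3LYP-D3(BJ)/def2-SVP in the gas phase stands at 7.1 kcal/mol above the complex of the two partners; C2-C9 is 2.90 Å long (bond order 0.01), C4-O5 is 2.18 Å long (0.11).

Next, go to the top of the climb and look at the same two distances. Where does the transition state lie? The transition state lies at 48% of the stretch of the path in which the bonds change. 48% into the stretch of the path in which the bonds change, the electronic energy at B3LYP-D3(BJ)/def2-SVP in the gas phase stands at 19.5 kcal/mol above the complex of the two partners; C2-C9 is 2.48 Å long (bond order 0.31), C4-O5 is 1.55 Å long (0.66). As to that position, the blind forecast that the transition state would be central holds: judged by how far the bond changes have come, the transition state is central.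

How high is this saddle point? The calculation gives a barrier of 19.5 kcal/mol in electronic energy above the complex of the two partners at B3LYP-D3(BJ)/def2-SVP in the gas phase. Beside it stands a barrier of 23.1 kcal/mol in electronic energy above the complex of the two partners at ωB97M-V/def2-TZVP//B3LYP-D3(BJ)/def2-SVP in the gas phase. The blind forecast of 24.0 kcal/mol for the barrier in electronic energy above the complex of the two partners at B3LYP-D3(BJ)/def2-SVP in the gas phase was 4.5 kcal/mol too high.

Do the two new bonds change together, or one after the other? At the transition state, C4-O5 is further along than C2-C9. C4-O5 reaches half of its change at 39% of the stretch of the path in which the bonds change, and C2-C9 reaches half of its change at 60% of that stretch. On the sequence, the blind forecast that C4-O5 would change before C2-C9 along the path holds: along the path C4-O5 changes before C2-C9.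

And the shape of the whole path? The forecast that the path would run in one stage holds: the path runs in one stage.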